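`c1ccc([N-:5][N+:4]#[CH:7])cc1.[CH2:1]=[O:3]`

Student: What does swapping the hydrogen on C7 for a chloro group do to this ring closure?

Tutor: Two bonds have to be made in `c1ccc([N-:5][N+:4]#[CH:7])cc1.[CH2:1]=[O:3]>>c1ccc([N:5]2[N:4]=[CH:7][O:3][CH2:1]2)cc1`: C7-O3 and N5-C1. In the same step O3-C1 drops to a single bond, and the triple bond C7-N4 ends as a double bond. Count round the product and you find a ring of five atoms: C7, O3, C1, N5 and N4.

Now the change. The chloro member starts from `Cl[C:7]#[N+:4][N-:5]c1ccccc1` and meets the same partner, `C=O`. The chloro group stands directly on C7, an atom that takes one of the new bonds, and N5 sits two bonds away from C7, through N4. Nothing else differs between the two reactions.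

The questions are plain. How high is the barrier in each member? How long is the new bond at the substituted carbon when the molecules reach the saddle point? What charge sits on that carbon? Where does each step end?

For the energies, unless something else is named, an energy here is an electronic energy at ωB97M-V/def2-TZVP on geometries from B3LYP-D3(BJ)/def2-SVP in the gas phase, and a barrier is counted from the separated molecules. In the calculation, from the hydrogen member to the chloro member the barrier in electronic energy above the separated molecules at ωB97M-V/def2-TZVP//B3LYP-D3(BJ)/def2-SVP in the gas phase goes down by 1.2 kcal/mol, from 4.2 kcal/mol to 3.0 kcal/mol.

Next, look inside each transition state. A word on the terms: charges are IAO charges and bond orders are Wiberg bond orders in the IAO basis, at B3LYP-D3(BJ)/def2-SVP. The transition state is early in both members. The bond to ask about next is C7-O3, the one that starts from the substituted carbon. The optimised structures have a C7-O3 distance of 2.11 Å at the transition state of the hydrogen member, against a C7-O3 distance of 2.14 Å at the transition state of the chloro member. Then comes N5-C1, and with it the atoms N5, O3 and C1: the two members are about the same in the N5-C1 distance, the charge on N5, the charge on O3 and the charge on C1, all at the transition state.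

That leaves the atom that carries the group. What charge does C7 hold? In the optimised structures, the charge on C7 at the transition state of the hydrogen member, -0.01 e, is more negative than that at the transition state of the chloro member, 0.04 e.

Now the end of the step. The hydrogen member closes to `C1=NN(c2ccccc2)CO1` and the chloro member to `ClC1=NN(c2ccccc2)CO1`. As computed, the reaction energy in electronic energy between the separate, relaxed molecules of the two sides at ωB97M-V/def2-TZVP//B3LYP-D3(BJ)/def2-SVP in the gas phase for the hydrogen member, -60.3 kcal/mol, is higher than that for the chloro member, -64.8 kcal/mol.

How far does the effect on the barrier hang on the method? The method used for the geometries gives a second pair of barriers: the barrier in electronic energy above the separated molecules at B3LYP-D3(BJ)/def2-SVP in the gas phase for the hydrogen member, 2.3 kcal/mol, is higher than that for the chloro member, 0.3 kcal/mol.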